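Which ring of atoms holds the bonds that change? The reaction as drawn is `C[C:7]#[N+:9][O-:8].C=CCN1C(=O)[CH:3]=[CH:4]C1=O>>C=CCN1C(=O)[C@@H:3]2[C:7](C)=[N:9][O:8][C@@H:4]2C1=O`. As drawn, from left to right, this step is a 1,3-dipolar cycloaddition of a nitrile oxide to an alkene. At the saddle point the reacting atoms form a ring of five, read around it as C7, N9, O8, C4 and C3.

What are the two molecules? The nitrile oxide is `C[C:7]#[N+:9][O-:8]`, an unbranched chain: C7 is joined by a triple bond to N9, and N9 is joined to O8. N9 carries the formal positive charge and O8 the formal negative charge. The alkene is `C=CCN1C(=O)[CH:3]=[CH:4]C1=O`, a maleimide. Its ring runs from the nitrogen through one carbonyl carbon to C3, on to C4, through the other carbonyl carbon and back to the nitrogen. C3 and C4 are joined by a double bond. The ring nitrogen bears an allyl group, which has a carbon-carbon double bond of its own.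

What stands at the reacting atoms? C7 bears a methyl group. C3 and C4 each bear one hydrogen and one carbonyl carbon. N9 and O8 bear no further group.

Which bonds change? Two bonds form: C7-C3 and O8-C4. The two ends of the chain thus bind the two alkene carbons. C3-C4 drops to a single bond, and C7-N9 drops to a double bond.

What is new in the product? The structure `C=CCN1C(=O)[C@@H:3]2[C:7](C)=[N:9][O:8][C@@H:4]2C1=O` holds a new ring, an isoxazoline, fused to the imide ring along C3-C4. C3 now bears C7 beside its hydrogen and carbonyl carbon, and C4 now bears O8 beside its own. N9 and O8 carry no formal charge. The allyl group stands as it does in the maleimide.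

In this class two molecules meet at the saddle point; level, geometries and harmonic frequencies: B3LYP-D3(BJ)/def2-SVP, gas phase; both barriers count from the separated molecules. The energy that vibrations keep at absolute zero, the zero-point energy, differs between starting point and saddle point: that difference is added. The barrier goes from 2.6 kcal/mol in electronic energy to 3.5 kcal/mol with zero-point energy: by +0.9 kcal/mol. Four in five of 1,460 counted reactions of the class show a correction from +0.2 kcal/mol to +1.2 kcal/mol, median +0.8 kcal/mol. For a further reaction of the class: its electronic barrier plus 0.8 kcal/mol, margin 0.6 kcal/mol: enough in at least four of five counted reactions. For this reaction the sum is 3.4 kcal/mol, the computed barrier 3.5 kcal/mol: a gap of 0.1 kcal/mol, inside the margin.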